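Two bonds have to be made and two broken in `C[CH2:9][OH:7].C[C:6](C)=[N:8]c1ccncc1>>C[CH:9]=[O:7].C[CH:6](C)[NH:8]c1ccncc1`: H9-C6 and H7-N8 form, while H9-C9 and O7-H7 break. H9 passes from C9, the carbon that carries O7, to C6, the carbon of the imine. H7 passes from O7 to N8, the nitrogen that bears the six-membered ring with its own ring nitrogen. Both hydrogens thus end up on the two atoms of one carbon-nitrogen double bond. C9-O7 rises to a double bond and C6-N8 drops to a single bond, as the drawn products show. The step drawn here, read from left to right, is an uncatalysed transfer of two hydrogens from an alcohol to an imine.

The saddle point and the minima on both sides were optimised at B3LYP-D3(BJ)/def2-SVP, and every other level named below is a single point on those structures. How high is the barrier, how far does its number differ from level to level, and what becomes of the reaction energy? Energies are given in electronic energy at B3LYP-D3(BJ)/def2-SVP in the gas phase and a barrier is counted from the separated molecules, unless something else is named. The calculation places the step at an 18.3 kcal/mol barrier at B3LYP-D3(BJ)/def2-SVP in the gas phase, in electronic energy, above the separated molecules. The drawn equation carries a -9.6 kcal/mol reaction energy at B3LYP-D3(BJ)/def2-SVP in the gas phase, in electronic energy, between the separate, relaxed molecules of the two sides.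

A change of functional alone comes next, with the basis set kept. What number does the barrier take there? This single point returns a 17.2 kcal/mol barrier at PBE0-D3(BJ)/def2-SVP//B3LYP-D3(BJ)/def2-SVP in the gas phase, in electronic energy, above the separated molecules. For the two sides of the equation it returns a -9.8 kcal/mol reaction energy at PBE0-D3(BJ)/def2-SVP//B3LYP-D3(BJ)/def2-SVP in the gas phase, in electronic energy, between the separate, relaxed molecules of the two sides. In electronic energy in the gas phase, the change from B3LYP-D3(BJ)/def2-SVP to PBE0-D3(BJ)/def2-SVP//B3LYP-D3(BJ)/def2-SVP lowers the barrier, counted from the separated molecules, by 1.1 kcal/mol.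

Holding that functional and changing the basis set is the next move. The step now has a 22.5 kcal/mol barrier at PBE0-D3(BJ)/def2-TZVP//B3LYP-D3(BJ)/def2-SVP in the gas phase, in electronic energy, above the separated molecules. Its equation carries a -7.1 kcal/mol reaction energy at PBE0-D3(BJ)/def2-TZVP//B3LYP-D3(BJ)/def2-SVP in the gas phase, in electronic energy, between the separate, relaxed molecules of the two sides. In electronic energy in the gas phase, the change from B3LYP-D3(BJ)/def2-SVP to PBE0-D3(BJ)/def2-TZVP//B3LYP-D3(BJ)/def2-SVP raises the barrier, counted from the separated molecules, by 4.2 kcal/mol.

A second functional appears next, with two basis sets. The single point on the saddle point and the minima yields a 29.3 kcal/mol barrier at M06-2X/6-311+G(d,p)//B3LYP-D3(BJ)/def2-SVP in the gas phase, in electronic energy, above the separated molecules. The two sides stand at a -6.5 kcal/mol reaction energy at M06-2X/6-311+G(d,p)//B3LYP-D3(BJ)/def2-SVP in the gas phase, in electronic energy, between the separate, relaxed molecules of the two sides. In electronic energy in the gas phase, the change from B3LYP-D3(BJ)/def2-SVP to M06-2X/6-311+G(d,p)//B3LYP-D3(BJ)/def2-SVP raises the barrier, counted from the separated molecules, by 11.0 kcal/mol.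

What does the other basis set bring? The step has a 29.8 kcal/mol barrier at M06-2X/def2-TZVP//B3LYP-D3(BJ)/def2-SVP in the gas phase, in electronic energy, above the separated molecules. The equation carries a -6.4 kcal/mol reaction energy at M06-2X/def2-TZVP//B3LYP-D3(BJ)/def2-SVP in the gas phase, in electronic energy, between the separate, relaxed molecules of the two sides. In electronic energy in the gas phase, the change from B3LYP-D3(BJ)/def2-SVP to M06-2X/def2-TZVP//B3LYP-D3(BJ)/def2-SVP raises the barrier, counted from the separated molecules, by 11.5 kcal/mol.

A third functional remains, on that same basis set. This single point returns a 28.0 kcal/mol barrier at ωB97X-D/def2-TZVP//B3LYP-D3(BJ)/def2-SVP in the gas phase, in electronic energy, above the separated molecules. For the two sides it returns a -8.2 kcal/mol reaction energy at ωB97X-D/def2-TZVP//B3LYP-D3(BJ)/def2-SVP in the gas phase, in electronic energy, between the separate, relaxed molecules of the two sides. In electronic energy in the gas phase, the change from B3LYP-D3(BJ)/def2-SVP to ωB97X-D/def2-TZVP//B3LYP-D3(BJ)/def2-SVP raises the barrier, counted from the separated molecules, by 9.7 kcal/mol.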